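Exam question: for the step `CCC[C:2]1([S@@:5](C)=[O:3])CC[CH2:1]1>>CCC[C:2]1=[CH:1]CC1.C[S:5][OH:3]`, follow the bonds from the reactant end of the path to the product end, and say where the transition state lies and how high the barrier is.

Answer: H1-O3 has to form, while H1-C1 and C2-S5 have to break, C1-C2 rises to a double bond, and O3-S5 drops to a single bond. The step drawn here, read from left to right, is a sulfoxide syn elimination.

The reactant is `CCC[C:2]1([S@@:5](C)=[O:3])CC[CH2:1]1`. It holds a four-membered carbon ring. C2 is a ring atom that carries a propyl chain and S5, and S5 carries a methyl group and a double bond to O3. C1 is the ring neighbour of C2 and bears H1. The products are `CCC[C:2]1=[CH:1]CC1` and `C[S:5][OH:3]`. In the ring product the ring stands intact, with a double bond between C2 and C1 and the propyl chain on C2. In the sulfur product, S5 keeps its methyl group and its link to O3, and O3 now bears the former H1. So H1 has to travel from C1 to O3, and S5 has to leave C2 with O3 attached. What the drawing leaves open is where the transition state lies and how the changes of the bonds are timed.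

Energies are given in electronic energy at B3LYP-D3(BJ)/def2-SVP in the gas phase and a barrier is counted from the minimum at the reactant end of the path, unless something else is named. The bond orders are of Wiberg's kind, in the IAO basis. Along the path the atoms to look at are H1, O3, C2 and S5. The point at 3% of the stretch of the path in which the bonds change has an electronic energy at B3LYP-D3(BJ)/def2-SVP in the gas phase of 3.8 kcal/mol above the minimum at the reactant end of the path, with 2.04 Å for H1-O3 (bond order 0.04), 1.10 Å for H1-C1 (0.91), 2.04 Å for C2-S5 (0.73).

Where does the transition state lie on this path? The transition state is reached at 60% of the stretch of the path in which the bonds change. The climb to it comes out as a 23.2 kcal/mol barrier above the minimum at the reactant end of the path, in electronic energy at B3LYP-D3(BJ)/def2-SVP in the gas phase. Beside this stands a 36.0 kcal/mol barrier above the minimum at the reactant end of the path, in electronic energy at ωB97M-V/def2-TZVP//B3LYP-D3(BJ)/def2-SVP in the gas phase.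

How far have the forming and breaking bonds come at that saddle point? At the transition state the three forming and breaking bonds stand, on average, at 53% of their change in bond order; under 40% counts as early and over 60% as late, so it is central; the per cent of the stretch measures something else, the place on the way. Do H1-C1 and H1-O3 change one after the other? Along the path H1-C1 and H1-O3 change together. At the transition state, H1-C1 and H1-O3 are about equally far along. And where does C2-S5 reach the middle of its change? C2-S5 reaches half of its change at 55% of the stretch of the path in which the bonds change. The path runs in one stage.

On the far side of the transition state, look again at H1, C1 and O3, and at C2 and S5. The point at 76% of the stretch of the path in which the bonds change has an electronic energy at B3LYP-D3(BJ)/def2-SVP in the gas phase of 15.7 kcal/mol above the minimum at the reactant end of the path, with 1.01 Å for H1-O3 (bond order 0.73), 1.69 Å for H1-C1 (0.13), 2.66 Å for C2-S5 (0.13). At 76% of that stretch the path is not yet at its end: the energy there lies 11.6 kcal/mol above the minimum at the product end of the path. The step has a reaction energy that comes to 4.1 kcal/mol between the minima at the two ends of the path, in electronic energy at B3LYP-D3(BJ)/def2-SVP in the gas phase. The def2-SVP basis is too small for the bonds of oxidised sulfur. With the geometries unchanged, a better level, ωB97M-V/def2-TZVP, gives this step a reaction energy of +12.9 kcal/mol.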